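The bonds to be made and broken stand in `COC(=O)C[C:6](C)([CH3:9])[N+:3](C)(C)[O-:8]>>COC(=O)C[C:6](C)=[CH2:9].C[N:3](C)[OH:8]`: H9-O8 forms, H9-C9 breaks and C6-N3 breaks. O8 carries the negative formal charge and N3 the positive one. H9 passes from C9 to O8, C6 parts from N3, and C9-C6 rises to a double bond. All of this happens in the same step. The products are the alkene `[CH2:9]=[C:6](C)CC(=O)OC` and `C[N:3](C)[OH:8]`, which holds N3, O8 and H9. Every member of the series runs this step, and the second product is the same in all five.

What differs from member to member, and where does it sit? Besides N3 and C9, C6 bears a second methyl group and a methylene carbon. The varied group hangs on that methylene carbon, and it is bonded to none of the reacting atoms. In `COC(=O)C[C:6](C)([CH3:9])[N+:3](C)(C)[O-:8]` it is the methoxycarbonyl group, in `C[C:6]([CH3:9])(CC(F)F)[N+:3](C)(C)[O-:8]` the difluoromethyl group, in `C[C:6]([CH3:9])(CC#N)[N+:3](C)(C)[O-:8]` the cyano group, in `C[C:6]([CH3:9])(CC1CC1)[N+:3](C)(C)[O-:8]` the cyclopropyl group and in `C[C:6]([CH3:9])(CCC#N)[N+:3](C)(C)[O-:8]` the cyanomethyl group. The cyano and cyanomethyl members share a carbon-nitrogen triple bond, and the cyanomethyl member sets one extra methylene carbon between that triple bond and the methylene carbon on C6. The methoxycarbonyl member has a carbon-oxygen double bond in its group. The difluoromethyl member has two fluorine atoms on one carbon. The cyclopropyl group holds only carbon and hydrogen, with a ring of three carbons.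

How high is the barrier in each member? Energies are given in electronic energy at ωB97M-V/def2-TZVP//B3LYP-D3(BJ)/def2-SVP in the gas phase and a barrier is counted from the reactant at its lowest located minimum, unless something else is named. Taking the methoxycarbonyl and difluoromethyl members as a pair, the barrier in electronic energy above the reactant at its lowest located minimum at ωB97M-V/def2-TZVP//B3LYP-D3(BJ)/def2-SVP in the gas phase for the difluoromethyl member, 26.8 kcal/mol, is lower than that for the methoxycarbonyl member, 28.2 kcal/mol. For the next pair, the barrier in electronic energy above the reactant at its lowest located minimum at ωB97M-V/def2-TZVP//B3LYP-D3(BJ)/def2-SVP in the gas phase for the cyano member, 26.7 kcal/mol, and that for the cyclopropyl member, 26.2 kcal/mol, are about the same. The cyanomethyl member stands at a barrier for the cyanomethyl member of 27.6 kcal/mol in electronic energy above the reactant at its lowest located minimum at ωB97M-V/def2-TZVP//B3LYP-D3(BJ)/def2-SVP in the gas phase. The calculation spans a range of 2.0 kcal/mol between the lowest and the highest value of the barrier in electronic energy above the reactant at its lowest located minimum at ωB97M-V/def2-TZVP//B3LYP-D3(BJ)/def2-SVP in the gas phase in the series. Beside it stands a range of 2.7 kcal/mol between the lowest and the highest value of the barrier in electronic energy above the reactant at its lowest located minimum at B3LYP-D3(BJ)/def2-SVP in the gas phase in the series.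

Which other quantity changes from member to member? Take the reaction energy. The calculation arrives at a reaction energy for the methoxycarbonyl member of 6.3 kcal/mol in electronic energy between the separate, relaxed molecules of the two sides at ωB97M-V/def2-TZVP//B3LYP-D3(BJ)/def2-SVP in the gas phase and a reaction energy for the difluoromethyl member of 4.4 kcal/mol in electronic energy between the separate, relaxed molecules of the two sides at ωB97M-V/def2-TZVP//B3LYP-D3(BJ)/def2-SVP in the gas phase. Beside these stand a reaction energy for the cyano member of 5.7 kcal/mol in electronic energy between the separate, relaxed molecules of the two sides at ωB97M-V/def2-TZVP//B3LYP-D3(BJ)/def2-SVP in the gas phase and a reaction energy for the cyclopropyl member of 4.0 kcal/mol in electronic energy between the separate, relaxed molecules of the two sides at ωB97M-V/def2-TZVP//B3LYP-D3(BJ)/def2-SVP in the gas phase. There is also a reaction energy for the cyanomethyl member of 5.2 kcal/mol in electronic energy between the separate, relaxed molecules of the two sides at ωB97M-V/def2-TZVP//B3LYP-D3(BJ)/def2-SVP in the gas phase.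

How far have the three bonds come at the saddle point? The bond orders are of Wiberg's kind, in the IAO basis, at B3LYP-D3(BJ)/def2-SVP. In the computed paths, the transition state is central in all five members. The three forming and breaking bonds have made 49% of their change in bond order on average at the transition state of the methoxycarbonyl member, and the three forming and breaking bonds have made 47% of their change in bond order on average at the transition state of the difluoromethyl member. The three forming and breaking bonds have made 49% of their change in bond order on average at the transition state of the cyano member, while the three forming and breaking bonds have made 47% of their change in bond order on average at the transition state of the cyclopropyl member. Then, the three forming and breaking bonds have made 47% of their change in bond order on average at the transition state of the cyanomethyl member.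

What lies behind such an average in one member? Take the cyclopropyl member, bond by bond. H9-O8 stands at 41% of its change in bond order at the transition state of the cyclopropyl member, H9-C9 stands at 42% of its change in bond order, and C6-N3 stands at 59% of its change in bond order. The two bonds to H9 come next: H9-C9 and H9-O8 are about equally far along at the transition state of the cyclopropyl member. For C6-N3, at the transition state of the cyclopropyl member, H9-O8 is less advanced than C6-N3, and at the transition state of the cyclopropyl member, C6-N3 is further along than H9-C9.

How evenly do the bonds change across the series? The calculation assigns a synchronicity of 0.89 at the transition state of the methoxycarbonyl member and a synchronicity of 0.89 at the transition state of the difluoromethyl member. It also assigns a synchronicity of 0.90 at the transition state of the cyano member and a synchronicity of 0.88 at the transition state of the cyclopropyl member. The remaining member has a synchronicity of 0.88 at the transition state of the cyanomethyl member.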